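In `C1OC2(C3=CO[C@H]4[C@@H]3[C@](CC2)(C#N)c2cc(O)c(OC[CH:4]=[CH2:3])[c:2]c2C4)OC1>>[C@@H]12[C@@H]3OC=C2C2(OCCO2)CC[C@]1(c1c([c:2]2[C@@H:4]([CH2:3])COc2c(O)c1)C3)C#N`, one bond has to be made, C4-C2, and none has to break. In kind, the step is a closure of a five-membered ring by an aryl radical on an allyl group.

C2 is the ring carbon with the open valence. One of its ring neighbours carries the oxygen of the allyl group, and the other carries the methylene bridge. The hydroxyl group stands on the ring carbon next to the one with the allyl oxygen. C4 is the inner alkene carbon, joined to the methylene next to that oxygen, and C3 is the outer alkene carbon. C3-C4 is drawn double in the reactant and turns into a single bond in the product, where C3 is a methylene radical outside the new ring.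

What needs asking is plain. How long are C4-C2 and C3-C4 at the saddle? What is the barrier, and where does the step finish?

For the alkene, the calculation returns C3-C4 of length 1.32 Å at the reactant end. Next to it stands a C3-C4 distance of 1.34 Å in the transition structure, and the new bond shows C4-C2 of length 2.32 Å in the transition state. The closed ring carries C4-C2 measuring 1.53 Å at the path's product end, alongside a C3-C4 distance of 1.48 Å at the path's product end.

On the energy side, gas-phase electronic energy is meant, counted from the starting minimum. The source of the geometries and energies is the neural network potential OrbMol v2. This ring closure has a barrier of 2.6 kcal/mol. The step comes with a -32.9 kcal/mol reaction energy, between the path's two minima. The path was traced from a single starting conformer. The potential aims to copy ωB97M-V in def2-TZVPD.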